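The forecaster could see the structures, the bonds that change, the level and the medium. It could see no number of the calculation, and so no energy, length or bond order.

The reaction as drawn is `Fc1ccccc1[NH2+:8][BH3-:3].O=[C:9]=[O:1]>>Fc1ccccc1[NH:8][BH2:3].O=[CH:9][OH:1]`. As drawn, from left to right, this step is a transfer of two hydrogens from an amine borane to carbon dioxide. Partner A is `[BH3-:3][NH2+:8]c1ccccc1F`, which bears B3, H8, H3 and N8, and partner B is `O=[C:9]=[O:1]`, which bears O1 and C9. On the left, N8 carries H8 and B3 carries H3. On the right, the former H8 stands on O1 and the former H3 on C9. H8-O1 and H3-C9 form, while H8-N8 and B3-H3 break.

From this much, what could be foreseen? The forecaster reasoned that a bimolecular step through a tight cyclic transition state would pay an entropic penalty. It reasoned that an electronic cost should come on top of that, since a carbon-oxygen double bond would be bent and a strong boron-hydrogen bond broken. The forecaster inferred a figure for the free-energy barrier from these costs. The forecaster pictured a transition state roughly midway along the path. B3-H3 was expected to be stretched past its normal length there. H8-O1 was expected to be only partly formed.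

What has to be known before any of this can be tested? The shape of the path comes into question at once. The path runs in one stage, and the saddle point has a single imaginary frequency of 1043i cm-1.

Is a single length worth trusting without a reference point? The bond to O1 needs one. The optimised structure has H8-O1 at 0.97 Å at the product end of the path and H8-O1 at 1.27 Å at the transition state. The forecast of 1.35 Å for H8-O1 was 0.08 Å too long, which counts as a hit.

The hydrogen on boron calls for the same check. Its two reference points are B3-H3 at 1.22 Å at the reactant end of the path and B3-H3 at 1.46 Å at the transition state. The forecast of 1.40 Å for B3-H3 was 0.06 Å too short, which counts as a hit.

The other two bonds of the exchange stand at H3-C9 at 1.28 Å and H8-N8 at 1.23 Å.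

Where, then, does the saddle point lie between the two ends? Lengths need a second measure beside them. By bond order is meant the Wiberg bond order in the IAO basis, by charge the IAO charge, at B3LYP-D3(BJ)/def2-SVP. For the hydrogen travelling from nitrogen to oxygen, H8-N8 has covered 45% of the way to its product bond order at the transition state, and H8-O1 has covered 45% of the way to its product bond order. For the hydrogen travelling from boron to carbon, B3-H3 has covered 60% of the way to its product bond order, and H3-C9 has covered 59% of the way to its product bond order. On average the four forming and breaking bonds stand at 52% of their change in bond order, with a synchronicity of 0.91 at the transition state. The blind forecast that the transition state would be central holds: the saddle point is central.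

Which way does charge run between the partners? Partner A has given up 0.32 e of charge at the transition state, and partner B has taken up 0.32 e of charge at the transition state. At boron the calculation has a charge of -0.34 e on B3 at the reactant end of the path and a charge of -0.11 e on B3 at the transition state. At the carbon of partner B it has a charge of 0.70 e on C9 at the reactant end of the path and a charge of 0.52 e on C9 at the transition state.

Any claim about energy needs its convention stated. Unless something else is named, an energy here is a free energy (harmonic, 1 atm) at ωB97M-V/def2-TZVP on geometries from B3LYP-D3(BJ)/def2-SVP in the gas phase, and a barrier is counted from the separated molecules. Between the two sides of the step stands a -6.0 kcal/mol reaction energy in free energy (harmonic, 1 atm) between the separate, relaxed molecules of the two sides at ωB97M-V/def2-TZVP//B3LYP-D3(BJ)/def2-SVP in the gas phase.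

And what does the climb cost? Each partner must be brought into its saddle-point shape. The electronic distortion energy of partner A at B3LYP-D3(BJ)/def2-SVP in the gas phase, 35.3 kcal/mol, and that of partner B, 36.1 kcal/mol, are about the same. The 35.3 kcal/mol of electronic energy to distort partner A, the 36.1 kcal/mol of electronic energy to distort partner B and the electronic interaction energy of -58.0 kcal/mol between them add up to the barrier of 13.4 kcal/mol in electronic energy above the separated molecules at B3LYP-D3(BJ)/def2-SVP in the gas phase.

One question remains: how high does the step stand in free energy? The calculation has a barrier in free energy (harmonic, 1 atm) above the separated molecules at ωB97M-V/def2-TZVP//B3LYP-D3(BJ)/def2-SVP in the gas phase that comes to 29.4 kcal/mol. The blind forecast of 37.0 kcal/mol for the barrier in free energy (harmonic, 1 atm) above the separated molecules at ωB97M-V/def2-TZVP//B3LYP-D3(BJ)/def2-SVP in the gas phase was 7.6 kcal/mol too high.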